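`c1coc([C:9](=[O:6])[SiH3:5])n1>>c1coc([C:9][O:6][SiH3:5])n1`

`C1CCC([C:9](=[O:6])[SiH3:5])C1>>C1CCC([C:9][O:6][SiH3:5])C1`

The two reactions drawn here belong to one class: read from left to right, each is a 1,2-shift of silicon from carbon to oxygen in an acylsilane.

The oxazol-2-yl member and the cyclopentyl member share the same reacting atoms: the carbonyl carbon C9, its oxygen O6 and the silicon Si5, which carries three hydrogens. In each reactant, C9 is double-bonded to O6 and singly bonded to Si5. In both reactions the Si5-O6 bond forms, the Si5-C9 bond breaks, and C9-O6 drops to a single bond. The one group that is changed is the third substituent on C9, an atom that loses a bond. In the oxazol-2-yl member this group is a five-membered ring holding one oxygen and one nitrogen, joined to C9 through the ring carbon between those two atoms. In the cyclopentyl member it is a saturated five-membered ring of carbon atoms. Each product is a carbene: C9 has two bonds, one to the ring group and one to O6, and O6 bears the silyl group.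

The level B3LYP-D3(BJ)/def2-SVP and the gas phase hold for every barrier here; both kinds of energy rest on the geometries computed at B3LYP-D3(BJ)/def2-SVP, and the harmonic frequencies are computed there too; gaps of 1.0 kcal/mol or less are left uncalled; for either member a barrier is the height above the reactant at its lowest located minimum; the zero-point-corrected energy is the electronic energy plus the zero-point energy of the harmonic vibrations.

In electronic energy the barrier is 39.4 kcal/mol for the oxazol-2-yl member and 37.6 kcal/mol for the cyclopentyl member; between the two lies a gap of 1.8 kcal/mol, the cyclopentyl member being the lower.

In the zero-point-corrected energy the calculation gives 38.8 kcal/mol for the oxazol-2-yl member and 37.0 kcal/mol for the cyclopentyl member; the gap is 1.8 kcal/mol, and the lower barrier is the cyclopentyl member's.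

With the change of the kind of energy the oxazol-2-yl member's barrier moves by -0.6 kcal/mol and the cyclopentyl member's by -0.6 kcal/mol: taken as the cyclopentyl member's barrier less the oxazol-2-yl member's, the gap is -1.8 kcal/mol before the change and after, no move to the tenth.

Taking the counted pairs of the class together, 98 pairs of 80 reactions, the median size of a barrier's move is 1.0 kcal/mol, that of a gap's move 0.1 kcal/mol; 0.2 kcal/mol or less holds for eight of ten gaps; the order that is called in electronic energy, in 60 pairs, stands in the zero-point-corrected energy in 59, is turned round in none and is too close to call in 1; the count holds this pair too.

Turning to a further pair of the class, the gap in electronic energy carries over to the zero-point-corrected energy as it is, within 0.2 kcal/mol in eight cases of ten; the barriers themselves move at least twice as far: 1.0 kcal/mol in the median against 0.1 kcal/mol; these numbers are on the change of the kind of energy alone, not on how true the harmonic treatment is.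

This pair's gap moves by 0.0 kcal/mol, within the 0.2 kcal/mol that eight of ten keep; the order of the two holds, with the cyclopentyl member the lower in electronic energy as in the zero-point-corrected energy.

How often such an estimate holds was counted on some computed cases of the class; for further cases it may hold less often.

With the geometries unchanged, a better level, ωB97M-V/def2-TZVP, gives electronic barriers of 33.5 kcal/mol for the oxazol-2-yl member and 29.9 kcal/mol for the cyclopentyl member.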